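Let us start with what sits on the board. The azide `Fc1ccc([N:9]=[N+:3]=[N-:6])cc1` is a chain of three nitrogens: N9 carries the fluorophenyl ring, N3 stands in the middle with its formal positive charge, and N6 is the bare terminal nitrogen. The alkyne `CC(=O)OCC[C:8]#[CH:7]` has two different ends as well. C7 bears a hydrogen, and C8 bears a chain of two methylene groups that leads to the oxygen of the ester group.

Each end of the azide must find one end of the alkyne, and that gives us a fork. What we draw for the substituted carbon at terminal nitrogen path is `Fc1ccc([N:9]=[N+:3]=[N-:6])cc1.CC(=O)OCC[C:8]#[CH:7]>>CC(=O)OCC[c:8]1[n:6][n:3][n:9](-c2ccc(F)cc2)[cH:7]1`. Here N9-C7 forms and N6-C8 forms. The product `CC(=O)OCC[c:8]1[cH:7][n:9](-c2ccc(F)cc2)[n:3][n:6]1` has the fluorophenyl ring on N9 and the chain on C8, with C7 standing between those two ring atoms. For the substituted carbon at substituted nitrogen path we draw `Fc1ccc([N:9]=[N+:3]=[N-:6])cc1.CC(=O)OCC[C:8]#[CH:7]>>CC(=O)OCC[c:8]1[n:9](-c2ccc(F)cc2)[n:3][n:6][cH:7]1`. Now N9-C8 forms and N6-C7 forms. In `CC(=O)OCC[c:8]1[cH:7][n:6][n:3][n:9]1-c1ccc(F)cc1` the fluorophenyl ring and the chain stand on neighbouring ring atoms, N9 and C8. Each path makes two new bonds, and each closes a five-membered ring from the same atoms.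

What would one expect from these structures alone? The forecaster reasoned that the chain on C8 would push the larger alkyne orbital coefficients toward C7. It mistook N6 for the nucleophilic end of the azide and N9 for the electrophilic end, when in fact the substituted nitrogen is the nucleophilic end and the terminal nitrogen the electrophilic one. The forecaster judged that the two possible orbital pairings would pull in opposite directions and largely cancel. The ester group was thought to be too remote to matter. The forecaster argued that the fluorophenyl ring and the chain would have to approach one another on the path that joins N9 to C8. That approach should cost a little energy. The forecaster expected that the substituted carbon at terminal nitrogen path would have the lower barrier. It also guessed a size for the gap between the two paths.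

We now want energies, and the level is ωB97M-V/def2-TZVP//B3LYP-D3(BJ)/def2-SVP in the gas phase, the energies are given in electronic energy and a barrier is counted from the separated molecules, unless something else is named. The blind forecast that the substituted carbon at terminal nitrogen path would have the lower barrier holds: the barrier in electronic energy above the separated molecules at ωB97M-V/def2-TZVP//B3LYP-D3(BJ)/def2-SVP in the gas phase on the substituted carbon at substituted nitrogen path, 19.4 kcal/mol, is higher than that on the substituted carbon at terminal nitrogen path, 18.1 kcal/mol. As for the size of the gap, the blind forecast of 1.2 kcal/mol for the gap by which the substituted carbon at terminal nitrogen path would lie below the other, both barriers taken in electronic energy above the separated molecules at ωB97M-V/def2-TZVP//B3LYP-D3(BJ)/def2-SVP in the gas phase, came out 0.1 kcal/mol too small, which counts as a hit. The substituted carbon at terminal nitrogen path is favoured over the substituted carbon at substituted nitrogen path, of the paths computed. In the calculation, the barrier in electronic energy above the separated molecules at ωB97M-V/def2-TZVP//B3LYP-D3(BJ)/def2-SVP in the gas phase of the substituted carbon at substituted nitrogen path lies 1.3 kcal/mol above that of the substituted carbon at terminal nitrogen path.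

Now we walk each path to its saddle point. On both, the reacting atoms form a ring of five atoms at the transition state. The charges are IAO charges and the bond orders are of Wiberg's kind, in the IAO basis, at B3LYP-D3(BJ)/def2-SVP. The transition state is early in both paths. The two paths are about the same in the mean share of their change in bond order that the two forming bonds have made and the charge on N6, all at the transition state.

How do the two new bonds share the work on each path? At the transition state of the substituted carbon at terminal nitrogen path, N9-C7 and N6-C8 are about equally far along. Setting the paths side by side, the synchronicity at the transition state of the substituted carbon at substituted nitrogen path, 0.88, is smaller than that at the transition state of the substituted carbon at terminal nitrogen path, 0.99.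

Next we look at the atoms that meet, path by path. We see a charge of -0.18 e on N9 at the transition state of the substituted carbon at terminal nitrogen path, a charge of -0.20 e on C7 and a charge of -0.04 e on C8. Beside these we write a charge of -0.20 e on N9 at the transition state of the substituted carbon at substituted nitrogen path, a charge of 0.00 e on C8 and a charge of -0.22 e on C7.

That leaves the two products at the ends of the fork. For these, the reaction energy in electronic energy between the separate, relaxed molecules of the two sides at ωB97M-V/def2-TZVP//B3LYP-D3(BJ)/def2-SVP in the gas phase on the substituted carbon at terminal nitrogen path, -73.4 kcal/mol, and that on the substituted carbon at substituted nitrogen path, -73.1 kcal/mol, are about the same. A final pair of barriers belongs on the board: the barrier in electronic energy above the separated molecules at B3LYP-D3(BJ)/def2-SVP in the gas phase on the substituted carbon at terminal nitrogen path, 11.5 kcal/mol, and that on the substituted carbon at substituted nitrogen path, 12.5 kcal/mol, are about the same.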